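Let us read the reactant, `C=[C:8]1[CH-:9][N@@+:2]1(C)N`, before any energy enters. You see a ring of three atoms as drawn: N2, C8 and C9. N2 carries a formal positive charge, a methyl group and an amino group. C9 carries one hydrogen and a formal negative charge. C8 holds a double bond to a methylene group that lies outside the ring. Now look at the product, `C=[C:8]=[CH:9][N:2](C)N`. What has happened to the ring? It is open. N2-C8 breaks. C9-C8 rises to a double bond. C8 then holds two double bonds, one to the methylene group and one to C9, while N2 stays bonded to C9 and keeps its methyl and amino groups. Both formal charges are gone in the product as drawn. At the saddle point the reacting atoms form a ring of three atoms.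

What do you still want to know? How high is the climb to that saddle point? How does the number move when the level changes? Before an energy comes in you need a convention: unless something else is named, an energy here is an electronic energy at B3LYP-D3(BJ)/def2-SVP in the gas phase, and a barrier is counted from the minimum at the reactant end of the path. That level is also the one at which the saddle point and the minima on both sides were optimised; every other level named below is a single point on those structures.

Start with the geometry's own level. The ring opening has a barrier in electronic energy above the minimum at the reactant end of the path at B3LYP-D3(BJ)/def2-SVP in the gas phase that comes to 7.3 kcal/mol. Between its two end points the calculation finds a -46.7 kcal/mol reaction energy in electronic energy between the minima at the two ends of the path at B3LYP-D3(BJ)/def2-SVP in the gas phase.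

Which level comes next by name? The one that differs only in the dispersion term. Here the step has a barrier in electronic energy above the minimum at the reactant end of the path at B3LYP/def2-SVP//B3LYP-D3(BJ)/def2-SVP in the gas phase that comes to 6.9 kcal/mol. As for the shift, set against B3LYP-D3(BJ)/def2-SVP, B3LYP/def2-SVP//B3LYP-D3(BJ)/def2-SVP moves the barrier, counted from the minimum at the reactant end of the path, by 0.5 kcal/mol, which counts as about the same, both in electronic energy in the gas phase. The computed change between the end points is a -48.0 kcal/mol reaction energy in electronic energy between the minima at the two ends of the path at B3LYP/def2-SVP//B3LYP-D3(BJ)/def2-SVP in the gas phase.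

Now you turn to the two levels with the other basis set. For the first of them the single points yield a barrier in electronic energy above the minimum at the reactant end of the path at M06-2X/def2-TZVP//B3LYP-D3(BJ)/def2-SVP in the gas phase that comes to 10.0 kcal/mol. Set against B3LYP-D3(BJ)/def2-SVP, M06-2X/def2-TZVP//B3LYP-D3(BJ)/def2-SVP raises the barrier, counted from the minimum at the reactant end of the path, by 2.6 kcal/mol, both in electronic energy in the gas phase. Along with it comes a -43.9 kcal/mol reaction energy in electronic energy between the minima at the two ends of the path at M06-2X/def2-TZVP//B3LYP-D3(BJ)/def2-SVP in the gas phase.

And the remaining level? The same step now has a barrier in electronic energy above the minimum at the reactant end of the path at ωB97M-V/def2-TZVP//B3LYP-D3(BJ)/def2-SVP in the gas phase that comes to 9.1 kcal/mol. Its end points are separated by a -44.9 kcal/mol reaction energy in electronic energy between the minima at the two ends of the path at ωB97M-V/def2-TZVP//B3LYP-D3(BJ)/def2-SVP in the gas phase. How does its barrier stand against where you started? Set against B3LYP-D3(BJ)/def2-SVP, ωB97M-V/def2-TZVP//B3LYP-D3(BJ)/def2-SVP raises the barrier, counted from the minimum at the reactant end of the path, by 1.8 kcal/mol, both in electronic energy in the gas phase.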